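`C[N+:2]([B-:8](F)(F)[CH2:6][C:3](c1ccncc1)=[CH2:5])=[CH2:9]`

C5-C9 has to be made and C6-B8 has to be broken in `C[N+:2]([B-:8](F)(F)[CH2:6][C:3](c1ccncc1)=[CH2:5])=[CH2:9]>>C[N:2]([B:8](F)F)[CH2:9][CH2:5][C:3](c1ccncc1)=[CH2:6]`. The step drawn here, read from left to right, is a transfer of the allyl group from boron to the imine carbon within the adduct of an allylborane with an imine, over a ring of six, giving an aminoborane. The molecule on the left is neutral overall but carries two formal charges, plus on the nitrogen N2 and minus on the boron B8, and these two atoms are bonded to each other. The imine carbon C9 is a methylene end with two hydrogens, double-bonded to N2, and N2 also carries a methyl group. B8 holds two fluorines as well as the allyl group. That allyl group is made of three carbons: C6 is the methylene bound to boron, C5 is the methylene end of the double bond, and C3 is the carbon between them. C3 also bears a pyridine ring, attached through the ring carbon opposite the ring nitrogen. The molecule on the right is the aminoborane, with no formal charge on N2 or on B8. C5-C9 is the new bond, and it gives a two-carbon chain from N2 to C3. C6-B8 is lost, which leaves B8 with three bonds. C3-C6 rises to a double bond, and C6 is now the methylene end of the alkene. C5-C3 drops to a single bond. N2-C9 drops to a single bond as well. Geometries, harmonic frequencies and energies are all computed at B3LYP-D3(BJ)/def2-SVP in the gas phase; a reaction energy here is the product side's energy less the reactant side's, taken between the reactant and the product, each at its lowest located minimum; throughout this class one molecule becomes another; 298.15 K, every species an ideal gas at 1 atm; the entropy term means minus the temperature times the entropy of the product side less that of the reactant side, so lost entropy shows as a plus. For this step the calculation gives a reaction energy of -23.5 kcal/mol in electronic energy and of -21.6 kcal/mol in free energy: its correction is +1.9 kcal/mol. +0.3 kcal/mol is the entropy term by itself: with the count of molecules unchanged, translation carries over and rotation nearly so; zero-point energy and thermal enthalpy make up the other +1.6 kcal/mol of the correction. Whatever the class, over 17,607 computed steps in which one molecule becomes another, the largest with 26 non-hydrogen atoms, +0.1 kcal/mol is the median correction, and from -1.6 kcal/mol to +3.1 kcal/mol lie four in five; for any such step of a class not counted here the rule by the count of molecules lets the electronic reaction energy stand as the estimate; margin 3.0 kcal/mol. Among 192 counted steps of this class the median correction is +1.5 kcal/mol; +0.5 kcal/mol to +2.6 kcal/mol holds four in five; the step told here stands inside that range. On a further step of the class the estimate of the reaction energy in free energy is its electronic reaction energy plus 1.5 kcal/mol, with a margin of 1.1 kcal/mol, the greatest distance from the median inside that range; at least four in five of the counted steps lie within it; both margins are on the correction between the two kinds of energy, neither on the level's own error; a class whose margin is over half of its median (1.1 kcal/mol on 1.5 kcal/mol) settles the correction's sign in four cases of five and leaves its size between +0.5 kcal/mol and +2.6 kcal/mol: the sign carries over, the amount does not. This step by the count of molecules: -23.5 kcal/mol unchanged, against -21.6 kcal/mol from the calculation, a gap of 1.9 kcal/mol, inside the count's margin of 3.0 kcal/mol. With the class's median instead, -23.5 kcal/mol plus 1.5 kcal/mol makes -22.0 kcal/mol, 0.4 kcal/mol away from the computed -21.6 kcal/mol, inside the class's margin of 1.1 kcal/mol; here the class's rule comes nearer.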